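Question: for the rearrangement `C[CH:4]=[N+:6]=[CH:9][N:1]([CH2-:8])[CH3:7]>>C[CH:4](/[N:6]=[CH:9]\[N:1]=[CH2:8])[CH3:7]`, follow the methyl group from nitrogen to carbon along the computed path and say where the saddle point lies, in which sequence the bonds change, and what the climb costs.

Begin at the reactant end of the path, with every bond still as drawn in `C[CH:4]=[N+:6]=[CH:9][N:1]([CH2-:8])[CH3:7]`. N1 carries three carbon neighbours: the methyl carbon C7, the anionic methylene carbon C8, and C9. C9 is doubly bonded to the cationic N6, and N6 is doubly bonded in turn to C4, which bears a hydrogen and a methyl group of its own. C7 and C4 are unconnected here; the chain from N1 through C9 and N6 lies between them.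

The product is `C[CH:4](/[N:6]=[CH:9]\[N:1]=[CH2:8])[CH3:7]`. Reading one drawing against the other, C7-N1 breaks and C4-C7 forms. C4 then holds two methyl groups and one hydrogen. C8-N1 rises to a double bond, C4-N6 drops to a single bond, and both formal charges are gone. The methyl group has left one end of the chain and arrived at the other.

Three things are open. Where on the path is the saddle point? Is the methyl group released by N1 and taken up by C4 in one motion, or one after the other? How high is the barrier?

Two conventions are needed for what comes next. On terms, by bond order is meant the Wiberg bond order in the IAO basis. On energies, unless something else is named, an energy here is an electronic energy at B3LYP-D3(BJ)/def2-SVP in the gas phase, and a barrier is counted from the minimum at the reactant end of the path.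

The thing to watch on the way up is C7, and how it is held by the nitrogen it leaves and by the carbon it approaches. In the calculation, at 25% of the stretch of the path in which the bonds change the electronic energy at B3LYP-D3(BJ)/def2-SVP in the gas phase is 36.4 kcal/mol above the minimum at the reactant end of the path, with C4-C7 at 2.62 Å (bond order 0.13), C7-N1 at 1.94 Å (0.63).

Where is the top? By the computed profile, the transition state lies at 42% of the stretch of the path in which the bonds change. The saddle point stands at a barrier of 40.7 kcal/mol in electronic energy above the minimum at the reactant end of the path at B3LYP-D3(BJ)/def2-SVP in the gas phase. A single-point energy on the same geometry yields a barrier of 41.8 kcal/mol in electronic energy above the minimum at the reactant end of the path at ωB97M-V/def2-TZVP//B3LYP-D3(BJ)/def2-SVP in the gas phase.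

Beyond the top, look again at the same two contacts of C7 and at the energy that goes with them. On this side of the path, at 77% of the stretch of the path in which the bonds change the electronic energy at B3LYP-D3(BJ)/def2-SVP in the gas phase is 20.6 kcal/mol above the minimum at the reactant end of the path, with C4-C7 at 2.10 Å (bond order 0.77), C7-N1 at 2.34 Å (0.09).

There remains the question of sequence for the two bonds of the migrating methyl group. Each bond has a midpoint of its own change on the path. For the bond to nitrogen, C7-N1 is half changed at 36% of the stretch of the path in which the bonds change. For the bond to carbon, C4-C7 is half changed at 56% of that stretch. As the answer on sequence, along the path C7-N1 changes before C4-C7.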